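`CS[C:7](=[S:9])[O:2][C@H:3](C(C)=O)[CH2:5]C(C)C>>CS[C:7]([SH:9])=[O:2].CC(=O)/[CH:3]=[CH:5]\C(C)C`

`CS[C:7](=[S:9])[O:2][C@H:3](C(C)=O)[CH2:5]c1ccccc1>>CS[C:7]([SH:9])=[O:2].CC(=O)/[CH:3]=[CH:5]\c1ccccc1`

Each of the two reactions drawn here, read from left to right, is a Chugaev elimination.

What stays the same in both reactions is the whole reacting core. Each starting molecule is a xanthate ester: the thiocarbonyl carbon C7 is double-bonded to S9, single-bonded to O2, and carries a methylthio group. O2 links C7 to C3, a carbon that also bears one hydrogen and an acetyl group. C3 is joined to the methylene carbon C5, and H5 is one of the two hydrogens on C5.

Bond changes, the same for the isopropyl member and the phenyl member: H5-C5 breaks, H5-S9 forms, and C3-O2 breaks. C5-C3 rises to a double bond, O2-C7 rises to a double bond, and C7-S9 drops to a single bond. Note to self: H5, S9, C7, O2, C3 and C5 are the reacting atoms, a ring of six atoms at the transition state.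

The one group that is changed sits on C5: an isopropyl group in the isopropyl member, a phenyl group in the phenyl member. So it is attached directly to a reacting atom, the carbon that gives up H5.

Each reaction gives two products. One is the same molecule in both: C7 now holds the methylthio group and S9, with the former H5 on S9. The other is an enone, with the acetyl group on C3 and the varied group still on C5.

Both members' barriers are counted from the reactant at its lowest located minimum; no structure is optimised anew in the solvent model: the geometries are the gas-phase ones; no lower barrier is named where the two lie within 1.0 kcal/mol; all barriers here are electronic energies from one level, B3LYP-D3(BJ)/def2-SVP.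

For the isopropyl member the barrier in the gas phase is 36.4 kcal/mol, for the phenyl member it is 43.2 kcal/mol: the two lie 6.8 kcal/mol apart, and the isopropyl member has the lower barrier.

The barriers in a conductor-like polarizable continuum model of toluene are 35.9 kcal/mol for the isopropyl member and 42.0 kcal/mol for the phenyl member, a gap of 6.1 kcal/mol with the isopropyl member as the lower.

The change from the gas phase to the conductor-like model of toluene moves the isopropyl member's barrier by -0.5 kcal/mol and the phenyl member's by -1.2 kcal/mol; the gap between the two, counted as the phenyl member's barrier less the isopropyl member's, changes from +6.8 kcal/mol to +6.1 kcal/mol, by 0.7 kcal/mol.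

For the 117 pairs counted in this class, which 137 reactions make up, by size, the median move is 0.8 kcal/mol for a barrier and 0.3 kcal/mol for a gap, and eight gaps of ten move by 0.7 kcal/mol or less; the order that is called in the gas phase, in 85 pairs, stands in the conductor-like model of toluene in 78, is turned round in none and is too close to call in 7; this pair is among those counted.

As for a further pair of this class, the gap in the conductor-like model of toluene is usually found within 0.7 kcal/mol of the gap in the gas phase; against a gap's 0.3 kcal/mol, a barrier's own median move is 0.8 kcal/mol: twice as much or more; what is counted is what the change of medium does to a pair's gap, not the error of the continuum model.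

Worked on this pair: a move of 0.7 kcal/mol, within the allowance of 0.7 kcal/mol; the pair's order holds: the isopropyl member has the lower barrier in the gas phase and in the conductor-like model of toluene.

How often such an estimate holds was counted on some computed cases of the class; for further cases it may hold less often.

With the geometries unchanged, a better level, ωB97M-V/def2-TZVP, gives gas-phase barriers of 44.3 kcal/mol for the isopropyl member and 51.0 kcal/mol for the phenyl member.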